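Around the reacting atoms the structures carry a methyl group and a pyridine ring on the ketene side, and a methyl group and a trifluoromethyl group on the ketone side. The reaction as drawn is `C[C:10](=[O:7])[C:1](c1ccccn1)=[C:3]=[O:2].C[C:5](C(F)(F)F)=[O:6]>>C[C:10]1=[C:1](c2ccccn2)[C:3](=[O:2])[O:6][C@:5](C)(C(F)(F)F)[O:7]1`. The step drawn here, read from left to right, is a [4+2] cycloaddition of an alpha-oxoketene with a carbonyl compound to a 1,3-dioxin-4-one.

In the ketene `C[C:10](=[O:7])[C:1](=[C:3]=[O:2])c1ccccn1`, C3 stands between two double bonds, one to O2 and one to C1. C1 bears the pyridine ring, joined through the ring carbon next to the nitrogen, and an acetyl group. The carbonyl carbon of that acetyl group is C10, which bears a methyl group and a double bond to O7. The atoms O7, C10, C1 and C3 form an unbranched chain within this molecule, with a double bond at each end. The partner `C[C:5](=[O:6])C(F)(F)F` is trifluoroacetone, whose carbonyl carbon C5 bears a methyl group, a trifluoromethyl group and a double bond to O6.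

Two bonds form between the molecules: O7-C5 and C3-O6. C5-O6 drops to a single bond, as does O7-C10. C1-C3 also drops to a single bond, and C10-C1 rises to a double bond. O2 is a carbonyl oxygen on C3 on both sides of the arrow. No bond of the pyridine ring or of the trifluoromethyl group is among those that change.

The product `C[C:10]1=[C:1](c2ccccn2)[C:3](=[O:2])[O:6][C@:5](C)(C(F)(F)F)[O:7]1` holds a new six-membered ring with two ring oxygens, O6 and O7, both attached to C5. C5 now bears four different groups, and the product is drawn with one configuration at this stereocentre. C3 is now the carbonyl carbon of a cyclic ester.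

Barriers from the separated molecules, in electronic energy, in the gas phase, on geometries optimised at B3LYP-D3(BJ)/def2-SVP. -7.4 kcal/mol: by so much this step's barrier moves from B3LYP/def2-SVP, 11.5 kcal/mol, to B3LYP-D3(BJ)/def2-SVP, 4.1 kcal/mol. Its class, 43 steps computed alike, has a median of -6.6 kcal/mol for that change, with eight of ten from -7.9 kcal/mol to -5.5 kcal/mol: this step lies inside that span. What to allow for on a next step of this class computed alike: 1.3 kcal/mol around the barrier at B3LYP/def2-SVP with the class's median added, as in eight of ten or more of these steps. This step's own sum, 4.9 kcal/mol, misses its barrier at B3LYP-D3(BJ)/def2-SVP by 0.8 kcal/mol: within the allowance.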